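What sits on the reacting atoms of `O=[C:7]1[CH:8]=[C:2](c2ccccc2F)[C@H:1]1F`? On C1 there is a fluorine and a hydrogen, on C2 a fluorophenyl ring, on C8 a hydrogen, and C7 bears the carbonyl oxygen. The whole step is drawn as `O=[C:7]1[CH:8]=[C:2](c2ccccc2F)[C@H:1]1F>>O=[C:7]=[CH:8]/[C:2](c1ccccc1F)=[CH:1]/F`. Which bonds have to change? C7-C1 breaks, C7-C8 rises to a double bond, C2-C1 rises to a double bond and C8-C2 drops to a single bond.

The step drawn here, read from left to right, is an electrocyclic ring opening of a cyclobutenone to a vinylketene.

What might such a step cost? The forecaster reasoned that the fluorine on C1 would rotate outward and lower the barrier relative to the unsubstituted parent. The forecaster argued that conjugation of the aryl group would also stabilise the transition state. For the product, the forecaster reasoned that breaking a carbon-carbon sigma bond and making a ketene from a ketone carbonyl would cost energy. A fluorine on a doubly bonded carbon should also be less favourable than one on a saturated carbon. Conjugation of the aryl group was expected to pull the product down. The forecaster concluded that the product should still lie above the reactant.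

Before any number is trusted, what exactly is being counted? Energies are given in electronic energy at ωB97M-V/def2-TZVP//B3LYP-D3(BJ)/def2-SVP in the gas phase, unless something else is named, and a barrier is counted from the reactant at its lowest located minimum. How high, then, is the saddle point? The calculation finds a barrier of 27.7 kcal/mol in electronic energy above the reactant at its lowest located minimum at ωB97M-V/def2-TZVP//B3LYP-D3(BJ)/def2-SVP in the gas phase. The blind forecast of 27.0 kcal/mol for the barrier in electronic energy above the reactant at its lowest located minimum at ωB97M-V/def2-TZVP//B3LYP-D3(BJ)/def2-SVP in the gas phase came out 0.7 kcal/mol too low, which counts as a hit.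

That figure is a bare one, so what has it left out? Zero-point energy is the vibrational energy that a molecule keeps even in its lowest state. Including that term, the saddle point shows a barrier of 26.1 kcal/mol in electronic energy with zero-point energy above the reactant at its lowest located minimum at ωB97M-V/def2-TZVP//B3LYP-D3(BJ)/def2-SVP in the gas phase. Enthalpy comes next, with a barrier of 26.1 kcal/mol in enthalpy above the reactant at its lowest located minimum at ωB97M-V/def2-TZVP//B3LYP-D3(BJ)/def2-SVP in the gas phase. And free energy? The harmonic treatment yields a barrier of 26.0 kcal/mol in free energy (harmonic, 1 atm) above the reactant at its lowest located minimum at ωB97M-V/def2-TZVP//B3LYP-D3(BJ)/def2-SVP in the gas phase. The treatment of the low modes needs checking too, and it returns a barrier of 26.1 kcal/mol in free energy (low modes after Grimme, 1 atm) above the reactant at its lowest located minimum at ωB97M-V/def2-TZVP//B3LYP-D3(BJ)/def2-SVP in the gas phase. Does the standard state count for anything? The harmonic treatment now yields a barrier of 26.0 kcal/mol in free energy (harmonic, 1 M) above the reactant at its lowest located minimum at ωB97M-V/def2-TZVP//B3LYP-D3(BJ)/def2-SVP in the gas phase. The low-mode treatment returns a barrier of 26.1 kcal/mol in free energy (low modes after Grimme, 1 M) above the reactant at its lowest located minimum at ωB97M-V/def2-TZVP//B3LYP-D3(BJ)/def2-SVP in the gas phase.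

How far does the number depend on the method, with the geometries kept? On the geometries optimised at B3LYP-D3(BJ)/def2-SVP, the saddle point's and those of the minima on both sides, the barrier in electronic energy above the reactant at its lowest located minimum in the gas phase comes to 23.5 kcal/mol at B3LYP-D3(BJ)/def2-SVP, 24.1 kcal/mol at B3LYP-D3(BJ)/6-31G(d), 26.2 kcal/mol at PBE0-D3(BJ)/def2-TZVP, 28.8 kcal/mol at ωB97X-D/def2-SVP and 27.7 kcal/mol at ωB97M-V/def2-TZVP. What does each single replacement do, set against the level that supplied the geometries? With the first replacement, going from B3LYP-D3(BJ)/def2-SVP to B3LYP-D3(BJ)/6-31G(d)//B3LYP-D3(BJ)/def2-SVP, in electronic energy in the gas phase, moves the barrier, counted from the reactant at its lowest located minimum, by 0.5 kcal/mol, which counts as about the same. With the second, going from B3LYP-D3(BJ)/def2-SVP to PBE0-D3(BJ)/def2-TZVP//B3LYP-D3(BJ)/def2-SVP, in electronic energy in the gas phase, raises the barrier, counted from the reactant at its lowest located minimum, by 2.7 kcal/mol. With the third, going from B3LYP-D3(BJ)/def2-SVP to ωB97X-D/def2-SVP//B3LYP-D3(BJ)/def2-SVP, in electronic energy in the gas phase, raises the barrier, counted from the reactant at its lowest located minimum, by 5.2 kcal/mol.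

Where does the step lead? The opening has a reaction energy of 4.4 kcal/mol in electronic energy between the minima at the two ends of the path at ωB97M-V/def2-TZVP//B3LYP-D3(BJ)/def2-SVP in the gas phase. The path shows a reaction energy of 2.7 kcal/mol in electronic energy between the minima at the two ends of the path at B3LYP-D3(BJ)/def2-SVP in the gas phase. The two sides show a reaction energy of 3.7 kcal/mol in electronic energy between the separate, relaxed molecules of the two sides at ωB97M-V/def2-TZVP//B3LYP-D3(BJ)/def2-SVP in the gas phase. The blind forecast of 3.0 kcal/mol for the reaction energy in electronic energy between the separate, relaxed molecules of the two sides at ωB97M-V/def2-TZVP//B3LYP-D3(BJ)/def2-SVP in the gas phase came out 0.7 kcal/mol too low, which counts as a hit.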